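I start with what is drawn. The ring is `Br[c:1]1o[cH:6][cH:4][cH:9]1`. Bromine sits on C1, the ring oxygen links C1 to C6, and C6 carries a hydrogen. The other partner is `FC[CH:2]=[O:3]`. Its carbonyl carbon C2 bears the fluoromethyl group, and O3 is the carbonyl oxygen. C2 and O3 can bridge C1 and C6 of the ring, and I see two ways to pair them.

In the meta pairing, C6-C2 forms and C1-O3 forms: `Br[c:1]1o[cH:6][cH:4][cH:9]1.FC[CH:2]=[O:3]>>FC[C@@H:2]1[C@H:6]2O[C@:1](Br)([CH:9]=[CH:4]2)[O:3]1`. In the ortho pairing, C1-C2 forms and C6-O3 forms: `Br[c:1]1o[cH:6][cH:4][cH:9]1.FC[CH:2]=[O:3]>>FC[C@H:2]1[C@@:1]2(Br)O[C@H:6]([CH:4]=[CH:9]2)[O:3]1`. Either way two bonds form. C2-O3 drops to a single bond, as do C1-C9 and C4-C6. C4-C9 rises to a double bond. The meta product has bromine and two oxygens on C1. The ortho product has C2 bonded to C1, which puts the fluoromethyl group next to the bromine-bearing carbon. Each pairing comes as endo and as exo. That gives me four named paths: endo meta, exo meta, exo ortho and endo ortho.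

What would one guess from the structures alone? The forecaster reasoned that bromine on C1 would act as a weak donor. It reasoned that such a donor would enlarge the frontier coefficient at C6. The forecaster expected that C6 would join the electrophilic carbon C2. The forecaster expected that both meta paths would lie below both ortho paths. The forecaster judged that a carbonyl partner would offer an endo approach little compensation. The forecaster expected that each exo path would lie below its endo partner, and that the endo ortho path would be the highest of all.

Unless something else is named, an energy here is an electronic energy at ωB97M-V/def2-TZVP on geometries from B3LYP-D3(BJ)/def2-SVP in the gas phase and a barrier is counted from the separated molecules. As to the ranking of the four, the blind forecast that the barriers would rise in the order the exo meta path, the endo meta path, the exo ortho path and the endo ortho path does not hold: in rising order of the barrier in electronic energy above the separated molecules at ωB97M-V/def2-TZVP//B3LYP-D3(BJ)/def2-SVP in the gas phase: the endo meta path, 20.7 kcal/mol, and the exo meta path, 20.7 kcal/mol, and the endo ortho path, 21.5 kcal/mol, about the same; the exo ortho path, 23.2 kcal/mol.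

I put the two meta paths side by side. The barrier in electronic energy above the separated molecules at ωB97M-V/def2-TZVP//B3LYP-D3(BJ)/def2-SVP in the gas phase of the exo meta path and that of the endo meta path lie 0.0 kcal/mol apart, which counts as about the same. The exo meta path and the endo meta path lie too close to name a winner. Next I set the exo meta path beside each ortho path in turn. The barrier in electronic energy above the separated molecules at ωB97M-V/def2-TZVP//B3LYP-D3(BJ)/def2-SVP in the gas phase of the exo meta path and that of the endo ortho path lie 0.8 kcal/mol apart, which counts as about the same. The barrier in electronic energy above the separated molecules at ωB97M-V/def2-TZVP//B3LYP-D3(BJ)/def2-SVP in the gas phase of the exo meta path lies 2.5 kcal/mol below that of the exo ortho path. The whole series spans a range of 2.5 kcal/mol between the lowest and the highest value of the barrier in electronic energy above the separated molecules at ωB97M-V/def2-TZVP//B3LYP-D3(BJ)/def2-SVP in the gas phase in the series.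

Now I look inside the transition states. In each one the reacting atoms form a ring of six atoms. The bond orders are of Wiberg's kind, in the IAO basis and the charges are IAO charges, at B3LYP-D3(BJ)/def2-SVP. The transition state is central in all four paths.

I take the meta pair. On the endo meta path, C6-C2 stands at 65% of its change in bond order at the transition state of the endo meta path, and C1-O3 stands at 37% of its change in bond order. At the transition state of the endo meta path, C6-C2 is further along than C1-O3. On the exo meta path, C6-C2 stands at 64% of its change in bond order at the transition state of the exo meta path, and C1-O3 stands at 36% of its change in bond order. At the transition state of the exo meta path, C1-O3 is less advanced than C6-C2.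

Then the ortho pair. On the exo ortho path, C1-C2 stands at 58% of its change in bond order at the transition state of the exo ortho path, and C6-O3 stands at 41% of its change in bond order. On the endo ortho path, C1-C2 stands at 60% of its change in bond order at the transition state of the endo ortho path, and C6-O3 stands at 42% of its change in bond order.

What about the atoms at the carbon-oxygen contact? The carbon that receives O3 is C1 in the meta pairing and C6 in the ortho pairing. I compare the two exo paths. The exo meta path shows C1 with a charge of 0.21 e at the transition state of the exo meta path beside O3 with a charge of -0.50 e. The exo ortho path shows C6 with a charge of 0.18 e at the transition state of the exo ortho path beside O3 with a charge of -0.48 e.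

Last, I go to the products, one path at a time. The endo meta path ends in `FC[C@H]1O[C@@]2(Br)C=C[C@@H]1O2`, with a reaction energy on the endo meta path of -2.2 kcal/mol in electronic energy between the separate, relaxed molecules of the two sides at ωB97M-V/def2-TZVP//B3LYP-D3(BJ)/def2-SVP in the gas phase. The exo meta path ends in `FC[C@@H]1O[C@@]2(Br)C=C[C@@H]1O2`, with a reaction energy on the exo meta path of -3.5 kcal/mol in electronic energy between the separate, relaxed molecules of the two sides at ωB97M-V/def2-TZVP//B3LYP-D3(BJ)/def2-SVP in the gas phase. The exo ortho path ends in `FC[C@@H]1O[C@H]2C=C[C@]1(Br)O2`, with a reaction energy on the exo ortho path of -2.6 kcal/mol in electronic energy between the separate, relaxed molecules of the two sides at ωB97M-V/def2-TZVP//B3LYP-D3(BJ)/def2-SVP in the gas phase. The endo ortho path ends in `FC[C@@H]1O[C@@H]2C=C[C@@]1(Br)O2`, with a reaction energy on the endo ortho path of -2.1 kcal/mol in electronic energy between the separate, relaxed molecules of the two sides at ωB97M-V/def2-TZVP//B3LYP-D3(BJ)/def2-SVP in the gas phase.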